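`C[C:8](C)=[N+:4]=[N-:9].FC(F)[C:5]#[CH:7]`

The bonds to make are C8-C5 and N9-C7, and I read them off this drawing: `C[C:8](C)=[N+:4]=[N-:9].FC(F)[C:5]#[CH:7]>>C[C:8]1(C)[N:4]=[N:9][CH:7]=[C:5]1C(F)F`. No bond breaks outright. C8-N4 drops to a single bond. C5-C7 is a triple bond on the left and a double bond on the right. The product ring holds five atoms: C8, N4, N9, C7 and C5. C5 carries the difluoromethyl group, and C8 keeps its two methyl groups. The step drawn here, read from left to right, is a 1,3-dipolar cycloaddition of a diazo compound to an alkyne.

Now I write down what is open. How high is the barrier of this step? Which kind of energy do I quote? From which zero do I count?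

I fix my convention: the level is ωB97M-V/def2-TZVP//B3LYP-D3(BJ)/def2-SVP in the gas phase, the energies are given in electronic energy and a barrier is counted from the separated molecules, unless something else is named. The calculation gives a barrier of 7.6 kcal/mol in electronic energy above the separated molecules at ωB97M-V/def2-TZVP//B3LYP-D3(BJ)/def2-SVP in the gas phase. That is my anchor, and I commit to it.

Now I walk away from this anchor, one term at a time. First I write a barrier of 8.9 kcal/mol in electronic energy with zero-point energy above the separated molecules at ωB97M-V/def2-TZVP//B3LYP-D3(BJ)/def2-SVP in the gas phase. Then I land on a barrier of 8.2 kcal/mol in enthalpy above the separated molecules at ωB97M-V/def2-TZVP//B3LYP-D3(BJ)/def2-SVP in the gas phase. The harmonic treatment brings me to a barrier of 21.0 kcal/mol in free energy (harmonic, 1 atm) above the separated molecules at ωB97M-V/def2-TZVP//B3LYP-D3(BJ)/def2-SVP in the gas phase. With the low modes treated separately, I arrive at a barrier of 21.7 kcal/mol in free energy (low modes after Grimme, 1 atm) above the separated molecules at ωB97M-V/def2-TZVP//B3LYP-D3(BJ)/def2-SVP in the gas phase.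

A standard state is the fixed pressure or concentration to which a free energy is referred, and for dissolved species it is a fixed molar concentration. With the harmonic treatment I now have a barrier of 19.1 kcal/mol in free energy (harmonic, 1 M) above the separated molecules at ωB97M-V/def2-TZVP//B3LYP-D3(BJ)/def2-SVP in the gas phase. With the low modes treated, I have a barrier of 19.9 kcal/mol in free energy (low modes after Grimme, 1 M) above the separated molecules at ωB97M-V/def2-TZVP//B3LYP-D3(BJ)/def2-SVP in the gas phase.

From where do I count? Until now, every barrier has run from the separated molecules. The two partners also form a complex, and that gives me a second zero. Counted from the complex of the two partners the barrier in electronic energy at B3LYP-D3(BJ)/def2-SVP in the gas phase is 7.7 kcal/mol higher than counted from the separated molecules. One caution: in a basis of this size each partner borrows the other's basis functions once the two are close, which lowers the complex and the transition state by a few kcal/mol against the separated molecules (basis-set superposition). I now move my zero to the complex. My electronic value becomes a barrier of 12.2 kcal/mol in electronic energy above the complex of the two partners at ωB97M-V/def2-TZVP//B3LYP-D3(BJ)/def2-SVP in the gas phase. For free energy I write a barrier of 14.8 kcal/mol in free energy (low modes after Grimme, 1 M) above the complex of the two partners at ωB97M-V/def2-TZVP//B3LYP-D3(BJ)/def2-SVP in the gas phase.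

Where does the step lead? The step has a -59.4 kcal/mol reaction energy in electronic energy between the minima at the two ends of the path at ωB97M-V/def2-TZVP//B3LYP-D3(BJ)/def2-SVP in the gas phase. I also note a -54.0 kcal/mol reaction energy in electronic energy between the minima at the two ends of the path at B3LYP-D3(BJ)/def2-SVP in the gas phase.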